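Read from the drawn structures, the azide `C[Si](C)(C)[N:8]=[N+:4]=[N-:5]` carries a trimethylsilyl group on N8, while N5 is its free terminal nitrogen and N4 lies between them. The alkyne `[CH:7]#[C:9]C(C)=O` carries an acetyl group on C9 and a hydrogen on C7. In the product `CC(=O)[c:9]1[cH:7][n:8]([Si](C)(C)C)[n:4][n:5]1` the new bonds N8-C7 and N5-C9 close a five-membered triazole, so the silyl group ends up next to the hydrogen-bearing carbon and the acetyl group next to N5. At the saddle point the reacting atoms form a ring of five atoms.

The forecaster reasoned that the acetyl group would pull electron density from the triple bond and ease the attack of the azide. It also reasoned that the azide would have to bend on the way up, and it expected the climb to remain demanding for that reason. The forecaster expected a strongly negative reaction energy, since two sigma bonds would replace two pi bonds and a stable ring would result.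

A convention is needed at this point: what follows is electronic energy at ωB97M-V/def2-TZVP on geometries from B3LYP-D3(BJ)/def2-SVP in the gas phase wherever nothing else is named, with each barrier counted from the separated molecules. For the saddle point the calculation gives an 18.0 kcal/mol barrier in electronic energy above the separated molecules at ωB97M-V/def2-TZVP//B3LYP-D3(BJ)/def2-SVP in the gas phase. On the height of this climb, the blind forecast of 22.0 kcal/mol for the barrier in electronic energy above the separated molecules at ωB97M-V/def2-TZVP//B3LYP-D3(BJ)/def2-SVP in the gas phase came out 4.0 kcal/mol too high. The product side lies at a reaction energy in electronic energy between the separate, relaxed molecules of the two sides at ωB97M-V/def2-TZVP//B3LYP-D3(BJ)/def2-SVP in the gas phase that comes to -74.3 kcal/mol. The blind forecast of -58.0 kcal/mol for the reaction energy in electronic energy between the separate, relaxed molecules of the two sides at ωB97M-V/def2-TZVP//B3LYP-D3(BJ)/def2-SVP in the gas phase came out 16.3 kcal/mol too high.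

The same saddle point can be quoted in other kinds of energy. As the next kind in the series, going from electronic energy to electronic energy with zero-point energy at B3LYP-D3(BJ)/def2-SVP in the gas phase moves the barrier, counted from the separated molecules, by 0.7 kcal/mol, which counts as about the same. The enthalpy of activation is the difference in enthalpy between the saddle point and the starting molecules, that is, the electronic difference with zero-point and thermal terms included. For this quantity, going from electronic energy to enthalpy at B3LYP-D3(BJ)/def2-SVP in the gas phase moves the barrier, counted from the separated molecules, by 0.4 kcal/mol, which counts as about the same. With the free energy the number changes: going from electronic energy to free energy (harmonic, 1 atm) at B3LYP-D3(BJ)/def2-SVP in the gas phase raises the barrier, counted from the separated molecules, by 12.8 kcal/mol. Treating the low modes differently, going from electronic energy to free energy (low modes after Grimme, 1 atm) at B3LYP-D3(BJ)/def2-SVP in the gas phase raises the barrier, counted from the separated molecules, by 13.9 kcal/mol. Changing the standard state as well leads to a 29.9 kcal/mol barrier in free energy (low modes after Grimme, 1 M) above the separated molecules at ωB97M-V/def2-TZVP//B3LYP-D3(BJ)/def2-SVP in the gas phase.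

Turning to the level of theory, keeping the structures of the saddle point and of the minima on both sides as B3LYP-D3(BJ)/def2-SVP gave them, the barrier in electronic energy above the separated molecules in the gas phase is 12.6 kcal/mol at B3LYP-D3(BJ)/def2-SVP, 16.2 kcal/mol at B3LYP-D3(BJ)/def2-TZVP, 15.0 kcal/mol at PBE0-D3(BJ)/def2-TZVP, 16.4 kcal/mol at ωB97X-D/def2-SVP and 18.0 kcal/mol at ωB97M-V/def2-TZVP. Two continuum media complete the case. For the first, going from the gas phase to a conductor-like polarizable continuum model of toluene at B3LYP-D3(BJ)/def2-SVP, in electronic energy, moves the barrier, counted from the separated molecules, by 0.4 kcal/mol, which counts as about the same. For the second, going from the gas phase to a conductor-like polarizable continuum model of acetonitrile at B3LYP-D3(BJ)/def2-SVP, in electronic energy, moves the barrier, counted from the separated molecules, by 0.6 kcal/mol, which counts as about the same.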